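On seeing `COC(=O)[C:5](C(C)=O)=[N+:3]=[N-:9].C/[CH:8]=[CH:2]\OC(F)(F)F>>COC(=O)[C@@:5]1(C(C)=O)[N:3]=[N:9][C@@H:8](C)[C@H:2]1OC(F)(F)F`, the forecaster reasoned that the ester and acetyl groups on C5 would pull electron density out of the diazo unit. The oxygen on C2 should raise the alkene as an electron donor. The forecaster judged that the trifluoromethyl group would weaken that donation.

Which bonds must change? The step drawn here, read from left to right, is a 1,3-dipolar cycloaddition of a diazo compound to an alkene. Partner A is `COC(=O)[C:5](=[N+:3]=[N-:9])C(C)=O`, which bears N3, C5 and N9, and partner B is `C/[CH:8]=[CH:2]\OC(F)(F)F`, which bears C2 and C8. C5 carries the ester and the acetyl group, C2 carries the trifluoromethoxy group, and C8 carries the methyl group. As drawn from left to right, C5-C2 and N9-C8 form, while C5-N3 and C2-C8 each drop to a single bond. A ring of five atoms closes through C5, N3, N9, C8 and C2.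

What should the new bonds look like at the transition state? The forecaster expected the skewed electron demand to make the transition state noticeably asynchronous. The carbon-carbon bond from the activated diazo carbon should be the more advanced one. The forecaster reasoned that N9-C8 would lag and stay long.

What should the barrier have to pay for? The quaternary carbon forming at C5 would add cost. The cis methyl group on the alkene would add cost as well. The weakened donation from the trifluoromethoxy group should also add to it.

Where on the path should the transition state stand? The forecaster reasoned that both forming bonds would remain beyond their final lengths. It concluded that the transition state would be early.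

Now the calculation, beginning with the course of the step and the new bonds. The path runs in one stage. The optimised structure has C5-C2 measuring 2.22 Å at the transition state. The forecast of 2.15 Å for C5-C2 turned out 0.07 Å too short, which counts as a hit. At the other new bond the calculation has N9-C8 measuring 2.01 Å. The forecast of 2.55 Å for N9-C8 turned out 0.54 Å too long. The ring of the product settles at C5-C2 measuring 1.54 Å at the product end of the path and N9-C8 measuring 1.49 Å.

How far have the bonds come? By bond order is meant the Wiberg bond order in the IAO basis, by charge the IAO charge, at B3LYP-D3(BJ)/def2-SVP. The two new bonds show a bond order of 0.37 for C5-C2 at the transition state and a bond order of 0.46 for N9-C8. The bonds carried over from the partners show a bond order of 1.16 for C5-N3, a bond order of 1.40 for C2-C8 and a bond order of 2.24 for N3-N9. C5-C2 has covered 38% of the way to its product bond order, and N9-C8 has covered 47% of the way to its product bond order. The forecast that C5-C2 would be the more advanced bond does not hold: N9-C8 is further along. On average the two forming bonds stand at 43% of their change in bond order. The blind forecast that the transition state would be early does not hold: this is a central transition state.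

Which frontier orbitals of the two partners lie closest? Partner A has the HOMO of partner A at -7.2 eV at B3LYP-D3(BJ)/def2-SVP and the LUMO of partner A at -2.3 eV at B3LYP-D3(BJ)/def2-SVP. Partner B has the HOMO of partner B at -7.0 eV at B3LYP-D3(BJ)/def2-SVP and the LUMO of partner B at 0.1 eV at B3LYP-D3(BJ)/def2-SVP. The gap from the HOMO of partner A to the LUMO of partner B at B3LYP-D3(BJ)/def2-SVP, 7.4 eV, is larger than the gap from the HOMO of partner B to the LUMO of partner A at B3LYP-D3(BJ)/def2-SVP, 4.8 eV.

What remains is the energy. What follows is electronic energy at ωB97M-V/def2-TZVP on geometries from B3LYP-D3(BJ)/def2-SVP in the gas phase, with each barrier counted from the complex of the two partners, wherever nothing else is named. Between the two ends of the step stands a -17.1 kcal/mol reaction energy between the minima at the two ends of the path, in electronic energy at ωB97M-V/def2-TZVP//B3LYP-D3(BJ)/def2-SVP in the gas phase. The way to the transition state has a barrier that comes to 31.6 kcal/mol above the complex of the two partners, in electronic energy at ωB97M-V/def2-TZVP//B3LYP-D3(BJ)/def2-SVP in the gas phase. The blind forecast of 14.0 kcal/mol for the barrier in electronic energy above the complex of the two partners at ωB97M-V/def2-TZVP//B3LYP-D3(BJ)/def2-SVP in the gas phase turned out 17.6 kcal/mol too low.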